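`C[N-:6][N+:4]#[C:8]c1ccc(F)cc1.C1CC1[C:9]#[CH:7]`

Start with the ring of five atoms in which the bonds change: N6, N4, C8, C9 and C7. Three of them come from one partner and two from the other. Write the reaction down and keep the labels in view: `C[N-:6][N+:4]#[C:8]c1ccc(F)cc1.C1CC1[C:9]#[CH:7]>>C[n:6]1[n:4][c:8](-c2ccc(F)cc2)[c:9](C2CC2)[cH:7]1`. As drawn, from left to right, this step is a 1,3-dipolar cycloaddition of a nitrile imine to an alkyne.

Take the left-hand partner, `C[N-:6][N+:4]#[C:8]c1ccc(F)cc1`, atom by atom. N6 carries the methyl group and the formal negative charge. It is joined by a single bond to N4, which carries the formal positive charge. N4 is joined by a triple bond to C8, and C8 bears the fluorophenyl group. So you have a chain of three atoms with N6 and C8 at its ends and N4 in the middle. Now take the other partner, `C1CC1[C:9]#[CH:7]`. C9 and C7 are the two carbons of the triple bond. C9 bears the cyclopropyl group, and C7 bears a hydrogen.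

Now look at the right-hand side, `C[n:6]1[n:4][c:8](-c2ccc(F)cc2)[c:9](C2CC2)[cH:7]1`. You find N6, N4, C8, C9 and C7 closed into one ring, and each atom has kept its group: the methyl group on N6, the fluorophenyl group on C8, the cyclopropyl group on C9, the hydrogen on C7. You can read all of this off the drawing. Two bonds form, C8-C9 and N6-C7, and N4 gains no new partner. Those two bonds are the ones to watch along the path.

For this walk along the path, energies are given in electronic energy at B3LYP-D3(BJ)/def2-SVP in the gas phase and a barrier is counted from the complex of the two partners, unless something else is named. Bond orders are Wiberg bond orders in the IAO basis.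

Where does the transition state lie? The transition state lies at 22% of the stretch of the path in which the bonds change. For C8-C9 and N6-C7 you find that the point at 22% of the stretch of the path in which the bonds change has an electronic energy at B3LYP-D3(BJ)/def2-SVP in the gas phase of 12.3 kcal/mol above the complex of the two partners, with 2.37 Å for C8-C9 (bond order 0.21), 2.35 Å for N6-C7 (0.21).

How high is the barrier? The calculation gives a 12.3 kcal/mol barrier above the complex of the two partners, in electronic energy at B3LYP-D3(BJ)/def2-SVP in the gas phase. Beside it stands a 13.8 kcal/mol barrier above the complex of the two partners, in electronic energy at ωB97M-V/def2-TZVP//B3LYP-D3(BJ)/def2-SVP in the gas phase.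

How far have the two forming bonds come in bond order at the transition state? The two forming bonds have made 16% of their change in bond order at the transition state, on average: by that measure (under 40% early, over 60% late) it is early; where it lies on the way, in per cent of the stretch, is another measure. The path has a single stage.

Go on with C8-C9 and N6-C7, and you find that the point at 98% of the stretch of the path in which the bonds change has an electronic energy at B3LYP-D3(BJ)/def2-SVP in the gas phase of 79.4 kcal/mol below the complex of the two partners, with 1.49 Å for C8-C9 (bond order 1.20), 1.44 Å for N6-C7 (1.19). The path goes on beyond the point at 98% of that stretch: the energy there is still 23.5 kcal/mol above the minimum at the product end of the path. The computed step has a reaction energy of -102.9 kcal/mol between the minima at the two ends of the path, in electronic energy at B3LYP-D3(BJ)/def2-SVP in the gas phase.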